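In the reaction `COC(=O)c1ccc(S[C:7]([O:9][CH2:4][CH:2]=[CH2:6])=[S:3])cc1>>COC(=O)c1ccc(S[C:7](=[O:9])[S:3][CH2:6][CH:2]=[CH2:4])cc1`, C7 bears a doubly bonded S3, a singly bonded O9 and a sulfur atom that links it to a benzene ring, and O9 bears the allyl group. As drawn, from left to right, this step is a [3,3] rearrangement of an O-allylic thiono compound to the S-allylic thiolo compound, drawn as one step. The benzene ring has a methyl ester group para to that sulfur atom, and its other four ring positions carry hydrogen. Within the allyl group of the reactant, C4 is a methylene carbon bonded to O9, C2 bears one hydrogen, and C6 is a methylene end joined to C2 by a double bond. Both ends of the allyl group carry hydrogens alone. The atoms S3, C7, O9, C4, C2 and C6 lie in one open chain in the reactant, with S3 and C6 at its two ends. S3-C6 forms and O9-C4 breaks. C7-O9 rises to a double bond, and S3-C7 drops to a single bond. C4-C2 rises to a double bond, and C2-C6 drops to a single bond. The product is a thiolo compound in which C7 is a carbonyl carbon flanked by two sulfur atoms, S3 and the one on the benzene ring. Nothing was optimised in a solvent model: the gas-phase geometries are kept, and the energy in such a model is computed on them as they are; as its zero a barrier has the reactant at its lowest located minimum; all barriers rest on electronic energies from B3LYP-D3(BJ)/def2-SVP. For this step a barrier of 25.7 kcal/mol in the gas phase stands beside one of 23.4 kcal/mol in a conductor-like polarizable continuum model of acetonitrile; the shift with the change of medium is -2.3 kcal/mol. Looking at all 367 counted steps of this class, the same change of medium shifts the barrier by -1.6 kcal/mol in the median, and by -2.5 kcal/mol to -0.5 kcal/mol in eight of ten; this step belongs to those counted and lies within that span. With a further step of the class in view, to get the barrier in the conductor-like model of acetonitrile, take 1.6 kcal/mol off the one in the gas phase; the margin that goes with the estimate is 1.1 kcal/mol, the farthest that the span runs from its median; what the margin covers is the shift's spread among the counted steps, not a model's error; with 1.1 kcal/mol of margin on 1.6 kcal/mol, eight cases of ten share the sign of the shift, while its size runs from -2.5 kcal/mol to -0.5 kcal/mol. With this step's own numbers the rule reads 25.7 kcal/mol less 1.6 kcal/mol, or 24.1 kcal/mol; in the conductor-like model of acetonitrile the calculation finds 23.4 kcal/mol, a distance of 0.7 kcal/mol, inside the margin; without the 1.6 kcal/mol of the rule the gap is 2.3 kcal/mol. This step's numbers are for its boat transition state.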